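The groups on the reacting atoms can be taken from the drawing of the step, `[BH3-:4][NH3+:7].COC(=O)C[N:1]=[C:8](C)C>>[BH2:4][NH2:7].COC(=O)C[NH:1][CH:8](C)C`. As drawn, from left to right, this step is a transfer of two hydrogens from an amine borane to an imine. On the left, the amine borane `[BH3-:4][NH3+:7]` has B4 bonded to N7; B4 bears three hydrogens, H4 among them, and a formal negative charge, while N7 bears three hydrogens, H7 among them, and a formal positive charge. Its partner, the imine `COC(=O)C[N:1]=[C:8](C)C`, has a double bond between C8 and N1. C8 carries two methyl groups, and N1 carries a methylene group, which is attached in turn to the carbonyl carbon of a methyl ester. On the right stand two neutral molecules. In `[BH2:4][NH2:7]`, B4 and N7 each bear two hydrogens and no formal charge. In the amine `COC(=O)C[NH:1][CH:8](C)C`, N1 bears the former H7 and the methylene group, and C8 bears the former H4 and the two methyl groups. The new bonds are H7-N1 and H4-C8; H7-N7 and B4-H4 are gone, and C8-N1 drops to a single bond. By reaction energy is meant the difference between the separate, relaxed molecules of the two sides; one set of geometries, optimised at B3LYP-D3(BJ)/def2-SVP, serves both levels; electronic energies in the gas phase are used throughout. From M06-2X/def2-TZVP to ωB97M-V/def2-TZVP this step's reaction energy goes from -29.8 kcal/mol to -28.7 kcal/mol; the shift is +1.1 kcal/mol. Among the 127 steps counted for this class, the shift has a median of +1.2 kcal/mol, eight of ten from +0.8 kcal/mol to +1.6 kcal/mol; this step, one of those counted, lies inside that span. For a further step in this class, the estimate of the reaction energy at ωB97M-V/def2-TZVP is the value at M06-2X/def2-TZVP plus 1.2 kcal/mol; the margin is 0.4 kcal/mol (how far the span above reaches from its median); that margin is on the change of level alone. For this step the rule yields -29.8 kcal/mol plus 1.2 kcal/mol, that is -28.6 kcal/mol; the value computed at ωB97M-V/def2-TZVP is -28.7 kcal/mol, 0.1 kcal/mol away, inside the margin.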